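`FC(F)[n:5]1[n:7][cH:4][n:6][n:9]1`

Look at one atom, N5: one reactant carries a difluoromethyl group there, the other a 2-methoxyphenyl group, and that is the single change between the two structures. Here is the difluoromethyl member, drawn as a reaction with its reacting atoms labelled: `FC(F)[n:5]1[n:7][cH:4][n:6][n:9]1>>FC(F)[N-:5][N+:7]#[CH:4].[N:6]#[N:9]`. The 2-methoxyphenyl member starts from `COc1ccccc1-[n:5]1[n:7][cH:4][n:6][n:9]1`.

Read the ring with me. It has five atoms, and going round you meet N5, N7, C4, N6 and N9. Which bonds go? Two ring bonds break, C4-N6 and N5-N9. N6 and N9 leave as `N#N`, and you are left with an open chain, `[CH:4]#[N+:7][N-:5]C(F)F`, in which the group still sits on N5. In that drawn product N5 has a minus charge, N7 has a plus charge, and C4 is triply bonded to N7.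

Where, then, does the change sit? Directly on a reacting atom: N5 is an atom that loses a bond in this step. That leaves you with three questions. What does swapping the group do to the barrier? Does the bond at N5 respond, and does C4-N6, the bond away from N5? And where does the step end?

For the energies ahead, the level is ωB97M-V/def2-TZVP//B3LYP-D3(BJ)/def2-SVP in the gas phase, the energies are given in electronic energy and a barrier is counted from the reactant at its lowest located minimum, unless something else is named. Take the barrier now: in the calculation, from the difluoromethyl member to the 2-methoxyphenyl member the barrier in electronic energy above the reactant at its lowest located minimum at ωB97M-V/def2-TZVP//B3LYP-D3(BJ)/def2-SVP in the gas phase goes up by 4.0 kcal/mol, from 43.4 kcal/mol to 47.4 kcal/mol.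

Next you look at each member's transition state, and one more convention comes in here: bond orders are Wiberg bond orders in the IAO basis, at B3LYP-D3(BJ)/def2-SVP. Where on the path does the saddle point stand? The transition state is late in both members. Begin with N5-N9, the bond on the atom that carries the group, and then go on to C4-N6. How long is each, and how much of its change in bond order has each made? The two members are about the same in the C4-N6 distance, the N5-N9 distance, the share of its change in bond order that C4-N6 has made and the share of its change in bond order that N5-N9 has made, all at the transition state.

Now go to the end of the path, with the open chain and the departed nitrogen molecule as separate species. In the calculation, the reaction energy in electronic energy between the separate, relaxed molecules of the two sides at ωB97M-V/def2-TZVP//B3LYP-D3(BJ)/def2-SVP in the gas phase for the 2-methoxyphenyl member, 22.2 kcal/mol, is higher than that for the difluoromethyl member, 16.3 kcal/mol.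

Keep the barriers you have met in mind, and ask one thing more. What do the two members show at the level that supplied the geometries? The barrier in electronic energy above the reactant at its lowest located minimum at B3LYP-D3(BJ)/def2-SVP in the gas phase for the difluoromethyl member, 37.8 kcal/mol, and that for the 2-methoxyphenyl member, 38.3 kcal/mol, are about the same.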